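`[N-:5]=[N+:9]=[O:6].C1CC1[CH:7]=[CH2:3]>>C1CC1[C@@H:7]1[O:6][N:9]=[N:5][CH2:3]1`

`[N-:5]=[N+:9]=[O:6].CNC(=O)[CH:7]=[CH2:3]>>CNC(=O)[C@@H:7]1[O:6][N:9]=[N:5][CH2:3]1`

Taken from left to right as drawn, the one reaction is a 1,3-dipolar cycloaddition of nitrous oxide to an alkene and so is the other.

Both reactions have the same dipole partner, nitrous oxide, with N5 as its terminal nitrogen, N9 as its central nitrogen and O6 as its oxygen, and both alkenes carry the double bond C7-C3, with C3 as a methylene end. The left-hand side of the cyclopropyl member and that of the methylcarbamoyl member each hold these two separate molecules. Each right-hand side holds one molecule, a five-membered ring running through C7, O6, N9, N5 and C3 and closing back on C7. Two new bonds stand there: O6-C7 forms and N5-C3 forms. O6-N9 drops to a single bond, and C7-C3 drops to a single bond as well. The formal charges on N5 and N9 are gone. The one group that is changed sits directly on C7, an atom whose bonds change, on both sides of each reaction: the cyclopropyl group, bound through a ring carbon, in the cyclopropyl member, and the methylcarbamoyl group, bound through its carbonyl carbon, in the methylcarbamoyl member.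

Both reaction energies are defined alike: the difference between the separate, relaxed molecules of the two sides, with the left-hand side subtracted; structures are not part of the comparison: reactants and products are those optimised at B3LYP-D3(BJ)/def2-SVP for both levels; the reaction energies compared are electronic ones, for the gas phase; two reaction energies within 1.0 kcal/mol of each other are too close to call; otherwise the more negative one is named as the lower.

Taken at B3LYP-D3(BJ)/def2-SVP, the reaction energy is -8.5 kcal/mol in the cyclopropyl member's case and -9.7 kcal/mol in the methylcarbamoyl member's; the two differ by 1.2 kcal/mol, with the methylcarbamoyl member the lower.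

The cyclopropyl member's reaction energy at ωB97M-V/def2-TZVP amounts to -12.9 kcal/mol, the methylcarbamoyl member's to -14.0 kcal/mol; the difference comes to 1.1 kcal/mol, and the lower value belongs to the methylcarbamoyl member.

The methylcarbamoyl member's reaction energy less the cyclopropyl member's equals the energy of an exchange on paper, in which the methylcarbamoyl member's reaction runs forwards and the cyclopropyl member's backwards.

On going from B3LYP-D3(BJ)/def2-SVP to ωB97M-V/def2-TZVP the reaction energy of the cyclopropyl member shifts by -4.4 kcal/mol, the one of the methylcarbamoyl member by -4.3 kcal/mol; the difference was -1.2 kcal/mol and becomes -1.1 kcal/mol: a change of 0.1 kcal/mol.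

For 107 pairs from 124 reactions of the class, a reaction energy shifts by 4.9 kcal/mol in the median, a difference by 0.6 kcal/mol (sizes only); eight in ten differences change by 1.0 kcal/mol at most; 78 pairs can be ranked at B3LYP-D3(BJ)/def2-SVP, and at ωB97M-V/def2-TZVP the ranking is unchanged in 67, reversed in none and lost, as too close, in 11; that count includes this pair.

Given a further pair from this class, the difference at B3LYP-D3(BJ)/def2-SVP is kept as the estimate at ωB97M-V/def2-TZVP, with 1.0 kcal/mol either way covering eight cases out of ten; of the 78 ranked pairs the ranking survives in 67; single reaction energies are shifted at least twice as much, 4.9 kcal/mol against 0.6 kcal/mol in the median; agreement between the two settings is counted; the accuracy of either level is a separate matter.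

This pair: a change of 0.1 kcal/mol in the difference, within the 1.0 kcal/mol that covers eight pairs in ten; the methylcarbamoyl member stays the lower member, at B3LYP-D3(BJ)/def2-SVP and at ωB97M-V/def2-TZVP.

How often such an estimate holds was counted on some computed cases of the class; for further cases it may hold less often.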